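Bromo member: `O=c1o[cH:9][cH:7][cH:2][c:8]1F.Br[C:4]#[CH:5]>>O=C1O[C@H:9]2[CH:7]=[CH:2][C@:8]1(F)[C:4](Br)=[CH:5]2`
Hydrogen member: `O=c1o[cH:9][cH:7][cH:2][c:8]1F.[CH:4]#[CH:5]>>O=C1O[C@H:9]2[CH:7]=[CH:2][C@:8]1(F)[CH:4]=[CH:5]2`

Taken from left to right as drawn, the one reaction is a Diels-Alder reaction of a 2-pyrone with an alkyne and so is the other.

Same in both: the left-hand side holds the pyrone, with C9, C7, C2 and C8 in a row along its ring and the fluorine on C8. Its ring oxygen and carbonyl carbon link C9 back to C8. Beside it stands the alkyne, C4 triple-bonded to C5. The right-hand side of each reaction is one molecule, a bridged bicycle. Two bonds form, the same two in both members: C8-C4 and C9-C5. No bond of the left-hand side is gone from the right-hand side. In the old pyrone ring, C2-C7 rises to a double bond, while C8-C2 and C7-C9 each drop to a single bond. C4-C5, triple on the left, is double on the right. The oxygen and carbonyl carbon now bridge C8 and C9.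

One group changes: C4 carries a bromine in the bromo member and a hydrogen in the hydrogen member. On the left, that group stands on one end of the triple bond, directly on an atom whose bonds change. On the right, it is still on C4, now an alkene carbon bonded to C8, so it sits on an atom of the new C8-C4 bond and next to the fluorine-bearing C8.

Neither the kind of energy nor the level changes: each number is an electronic reaction energy at B3LYP-D3(BJ)/def2-SVP; a reaction energy is, for both members, the difference between the separate, relaxed molecules of the two sides, left-hand side subtracted from right-hand side; structures are not part of the comparison: reactants and products are the gas-phase ones in both media; lower means more negative or less positive, and a lower member is named only where the two differ by more than 1.0 kcal/mol.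

In the gas phase the reaction energy of the bromo member is -42.2 kcal/mol and that of the hydrogen member -38.7 kcal/mol; the bromo member's reaction energy is the lower of the two, by 3.5 kcal/mol.

The bromo member's reaction energy in a conductor-like polarizable continuum model of toluene amounts to -41.6 kcal/mol, the hydrogen member's to -37.6 kcal/mol: a difference of 4.0 kcal/mol, and the bromo member lies lower.

The difference, the hydrogen member's reaction energy less the bromo member's, is itself a reaction energy: that of a formal exchange, the hydrogen member's reaction run forwards and the bromo member's run backwards.

On going from the gas phase to the conductor-like model of toluene the reaction energy of the bromo member shifts by +0.6 kcal/mol, the one of the hydrogen member by +1.1 kcal/mol; the difference was +3.5 kcal/mol and becomes +4.0 kcal/mol: a change of 0.5 kcal/mol.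

Within the class (533 counted pairs from 315 reactions), signs aside, the median is 1.1 kcal/mol for a reaction energy's shift and 0.3 kcal/mol for a difference's change, and 0.5 kcal/mol bounds the change in eight pairs out of ten; 414 pairs can be ranked in the gas phase, and in the conductor-like model of toluene the ranking is unchanged in 395, reversed in none and lost, as too close, in 19; this pair was itself counted.

On a further pair from this class, the difference in the conductor-like model of toluene can be put equal to the one in the gas phase, a rule that is off by 0.5 kcal/mol or less eight times out of ten; of the 414 ranked pairs the ranking survives in 395; the 0.3 kcal/mol of a difference compares with 1.1 kcal/mol for a reaction energy on its own: at least double; agreement between the two settings is counted; the accuracy of the continuum model is a separate matter.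

The rule, applied to this pair, misses by 0.5 kcal/mol, within the 0.5 kcal/mol allowed; the ranking is the same both times: the bromo member lies lower in the gas phase and in the conductor-like model of toluene.

How often such an estimate holds was counted on some computed cases of the class; for further cases it may hold less often.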